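The forecaster had the drawn structures, the list of bonds that change, the level and the medium. It had no energy, no length and no bond order from any calculation.

What do the structures say? The reactant is `[H]/N=[CH:3]\[N+:6](=[CH2:2])[CH2-:1]`. N6 bears the formal positive charge and is drawn with a double bond to C2. C1 is the methylene end with the formal negative charge, and C3, the carbon of the imine group, is attached to N6. The product is `[H]/N=[CH:3]\[CH2:1][N:6]=[CH2:2]`, a neutral molecule. C1-C3 forms and C3-N6 breaks, so the imine group moves from N6 to the neighbouring carbon. At the saddle point C1, C3 and N6 make a ring of three atoms, with C2 outside it.

How high should the climb be? The forecaster reasoned that a migrating carbon with a double bond to nitrogen could be bridged between C1 and N6. It thought that the lone pair on C1 would be taken up by that double bond while the old bond weakened. The barrier was therefore expected to be passable for an attack within one molecule.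

Where should the saddle point lie? The forecaster argued that the change from a charge-separated molecule to a neutral one with two imine groups would release much energy. It reasoned that the transition state should therefore be early. The new bond was expected to be still long there, and the old bond was expected to be stretched only somewhat beyond a single bond.

Now the geometry. The old bond starts with C3-N6 at 1.46 Å at the reactant end of the path. The optimised saddle point has C1-C3 at 1.90 Å at the transition state. On this distance, the forecast of 2.05 Å for C1-C3 came out 0.15 Å too long, which counts as a hit. The bond being given up appears with C3-N6 at 1.64 Å. The forecast of 1.60 Å for C3-N6 came out 0.04 Å too short, which counts as a hit.

How far have the bonds changed? For what comes next, the bond orders are of Wiberg's kind, in the IAO basis and the charges are IAO charges, at B3LYP-D3(BJ)/def2-SVP. In the calculation C1-C3 has covered 47% of the way to its product bond order at the transition state, and C3-N6 has covered 35% of the way to its product bond order. The mean is a further figure: on average the two forming and breaking bonds stand at 41% of their change in bond order. As for the place of the saddle point on the path, the blind forecast that the transition state would be early does not hold: the saddle point is central.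

What of the energy? A convention is needed here: the level is M06-2X/def2-TZVP//B3LYP-D3(BJ)/def2-SVP in the gas phase and the energies are given in electronic energy, unless something else is named; a barrier is counted from the minimum at the reactant end of the path. The two ends of the path are separated by a reaction energy in electronic energy between the minima at the two ends of the path at M06-2X/def2-TZVP//B3LYP-D3(BJ)/def2-SVP in the gas phase that comes to -33.4 kcal/mol. Between them the calculation finds a 30.0 kcal/mol barrier in electronic energy above the minimum at the reactant end of the path at M06-2X/def2-TZVP//B3LYP-D3(BJ)/def2-SVP in the gas phase. Against that value, the blind forecast of 14.0 kcal/mol for the barrier in electronic energy above the minimum at the reactant end of the path at M06-2X/def2-TZVP//B3LYP-D3(BJ)/def2-SVP in the gas phase came out 16.0 kcal/mol too low.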